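`Clc1ccc([CH:2]=[N+:7]=[N-:4])cc1.COCC[C:1]#[CH:8]`

Five atoms make up the ring in which the bonds change: C2, N7 and N4 of one molecule, C8 and C1 of the other. The reaction as drawn is `Clc1ccc([CH:2]=[N+:7]=[N-:4])cc1.COCC[C:1]#[CH:8]>>COCC[C:1]1=[CH:8][N:4]=[N:7][C@H:2]1c1ccc(Cl)cc1`. The step drawn here, read from left to right, is a 1,3-dipolar cycloaddition of a diazo compound to an alkyne.

In `Clc1ccc([CH:2]=[N+:7]=[N-:4])cc1` a chain of three atoms runs from C2 through N7 to N4. C2 carries one hydrogen and the para-chlorophenyl ring, N7 bears the formal positive charge and N4 the formal negative one. In `COCC[C:1]#[CH:8]` C8 is the alkyne carbon with the hydrogen, and C1 is the alkyne carbon that carries the methoxyethyl chain. The labels pair the ends of the two molecules: C2 meets C1, and N4 meets C8. Two bonds form, C2-C1 and N4-C8, and these two close the ring. N7 stays joined to both C2 and N4, and C1 stays joined to C8. C2-N7 drops to a single bond. C1-C8 is drawn triple in the alkyne and double in the ring of the product. The new ring holds two nitrogens side by side and three carbons. In the product C2 is a ring atom with four different neighbours: the hydrogen, the aryl ring, N7 and C1.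

The drawing gives the connections; heights and positions along the path belong to the calculation. For what comes next, the level is B3LYP-D3(BJ)/def2-SVP in the gas phase, the energies are given in electronic energy and a barrier is counted from the complex of the two partners, unless something else is named. Throughout, bond orders are Wiberg bond orders in the IAO basis.

Along the path, the pairs to look at are C2 with C1 and N4 with C8. 2% of the way along the stretch of the path in which the bonds change, the electronic energy at B3LYP-D3(BJ)/def2-SVP in the gas phase lies 12.3 kcal/mol above the complex of the two partners; C2-C1 measures 2.62 Å (bond order 0.06), N4-C8 measures 2.52 Å (0.06).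

Where does the transition state lie? The transition state is reached at 33% of the stretch of the path in which the bonds change. How far have the two forming bonds come at that point? The two forming bonds have made 28% of their change in bond order at the transition state, on average: by that measure (under 40% early, over 60% late) it is early; where it lies on the way, in per cent of the stretch, is another measure. How high is the barrier? In the calculation the climb comes out as a 21.3 kcal/mol barrier above the complex of the two partners, in electronic energy at B3LYP-D3(BJ)/def2-SVP in the gas phase, and beside it stands a 23.4 kcal/mol barrier above the complex of the two partners, in electronic energy at ωB97M-V/def2-TZVP//B3LYP-D3(BJ)/def2-SVP in the gas phase.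

The pairs C2, C1 and N4, C8 are again the atoms to look at. 33% of the way along the stretch of the path in which the bonds change, the electronic energy at B3LYP-D3(BJ)/def2-SVP in the gas phase lies 21.3 kcal/mol above the complex of the two partners; C2-C1 measures 2.27 Å (bond order 0.29), N4-C8 measures 2.22 Å (0.30). From the point at 33% of that stretch the energy has 60.9 kcal/mol yet to fall to the minimum at the product end of the path. The calculation gives a reaction energy of -39.6 kcal/mol between the minima at the two ends of the path, in electronic energy at B3LYP-D3(BJ)/def2-SVP in the gas phase.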